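The step as drawn is `C[C:2](=[O:8])/[CH:4]=[CH:1]\[O:5][C:6](=O)c1ccccn1>>C/[C:2]([O:8][C:6](=O)c1ccccn1)=[CH:4]/[CH:1]=[O:5]`. On the left, C2 is a ketone carbon that bears a methyl group and the oxygen O8. C4 stands between C2 and C1, and C1 carries O5. O5 is bonded to C6, the carbonyl carbon of an ester group, and C6 also bears a pyridine ring through the ring carbon next to the nitrogen. On the right, that same ester carbon sits on O8, C2 still bears its methyl group, and C1 has become an aldehyde carbon. As drawn, from left to right, this step is a 1,5-shift of an acyl group between the two oxygens of an enol ester of a 1,3-dicarbonyl compound. As drawn, O8-C6 forms and O5-C6 breaks. Along the chain, C2-C4 rises to a double bond, C1-O5 rises to a double bond, O8-C2 drops to a single bond, and C4-C1 drops to a single bond.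

The forecaster reasoned that the ketone oxygen O8 would be a weak nucleophile. It expected a tetrahedral-like C6 with considerable charge separation at the saddle point. The forecaster judged that nothing would give real acid or base assistance. It expected a barrier of the kind it associated with uncatalysed acyl shifts in the gas phase. For the reaction energy, the forecaster reasoned that a ketone carbonyl should be more stable than an aldehyde carbonyl. It expected the migration to run uphill, with the more substituted alkene offsetting part of the cost.

The level is ωB97M-V/def2-TZVP//B3LYP-D3(BJ)/def2-SVP in the gas phase and the energies are given in electronic energy, unless something else is named; a barrier is counted from the reactant at its lowest located minimum. The calculation arrives at a barrier in electronic energy above the reactant at its lowest located minimum at ωB97M-V/def2-TZVP//B3LYP-D3(BJ)/def2-SVP in the gas phase that comes to 19.3 kcal/mol. The blind forecast of 31.0 kcal/mol for the barrier in electronic energy above the reactant at its lowest located minimum at ωB97M-V/def2-TZVP//B3LYP-D3(BJ)/def2-SVP in the gas phase lies 11.7 kcal/mol over the calculated value.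

The kinds of energy can now be taken in turn. The first stop is a barrier in electronic energy with zero-point energy above the reactant at its lowest located minimum at ωB97M-V/def2-TZVP//B3LYP-D3(BJ)/def2-SVP in the gas phase that comes to 18.3 kcal/mol. Next comes a barrier in enthalpy above the reactant at its lowest located minimum at ωB97M-V/def2-TZVP//B3LYP-D3(BJ)/def2-SVP in the gas phase that comes to 17.9 kcal/mol. Going from electronic energy to enthalpy at B3LYP-D3(BJ)/def2-SVP in the gas phase lowers the barrier, counted from the reactant at its lowest located minimum, by 1.4 kcal/mol. The free energy then brings a barrier in free energy (harmonic, 1 atm) above the reactant at its lowest located minimum at ωB97M-V/def2-TZVP//B3LYP-D3(BJ)/def2-SVP in the gas phase that comes to 19.3 kcal/mol. Going from electronic energy to free energy (harmonic, 1 atm) at B3LYP-D3(BJ)/def2-SVP in the gas phase moves the barrier, counted from the reactant at its lowest located minimum, by 0.0 kcal/mol, which counts as about the same. The treatment of low modes after Grimme gives each vibration an entropy between that of a harmonic oscillator and that of a free rotor, closer to the rotor the softer the vibration, while zero-point energy and enthalpy stay harmonic. With this treatment the calculation reaches a barrier in free energy (low modes after Grimme, 1 atm) above the reactant at its lowest located minimum at ωB97M-V/def2-TZVP//B3LYP-D3(BJ)/def2-SVP in the gas phase that comes to 19.0 kcal/mol. Going from electronic energy to free energy (low modes after Grimme, 1 atm) at B3LYP-D3(BJ)/def2-SVP in the gas phase moves the barrier, counted from the reactant at its lowest located minimum, by 0.3 kcal/mol, which counts as about the same. The standard state comes last, with a barrier in free energy (harmonic, 1 M) above the reactant at its lowest located minimum at ωB97M-V/def2-TZVP//B3LYP-D3(BJ)/def2-SVP in the gas phase that comes to 19.3 kcal/mol and a barrier in free energy (low modes after Grimme, 1 M) above the reactant at its lowest located minimum at ωB97M-V/def2-TZVP//B3LYP-D3(BJ)/def2-SVP in the gas phase that comes to 19.0 kcal/mol.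

The minimum at the reactant end of the path is a starting point of its own. From it the calculation counts a barrier in electronic energy above the minimum at the reactant end of the path at ωB97M-V/def2-TZVP//B3LYP-D3(BJ)/def2-SVP in the gas phase that comes to 14.8 kcal/mol.

That leaves where the step leads. The path ends with a 0.3 kcal/mol reaction energy in electronic energy between the minima at the two ends of the path at ωB97M-V/def2-TZVP//B3LYP-D3(BJ)/def2-SVP in the gas phase. A second level gives a -0.4 kcal/mol reaction energy in electronic energy between the minima at the two ends of the path at B3LYP-D3(BJ)/def2-SVP in the gas phase. The two sides show a 3.8 kcal/mol reaction energy in electronic energy between the separate, relaxed molecules of the two sides at ωB97M-V/def2-TZVP//B3LYP-D3(BJ)/def2-SVP in the gas phase. The blind forecast of 3.0 kcal/mol for the reaction energy in electronic energy between the separate, relaxed molecules of the two sides at ωB97M-V/def2-TZVP//B3LYP-D3(BJ)/def2-SVP in the gas phase lies 0.8 kcal/mol under the calculated value and counts as a hit.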